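`COC(=O)C[N-:9]/[N+:7](C)=[N:5]/C.C[CH:3]=[CH2:8]`

What has to change among N5-C3, N9-C8, N5-N7 and C3-C8 in `COC(=O)C[N-:9]/[N+:7](C)=[N:5]/C.C[CH:3]=[CH2:8]>>COC(=O)C[N:9]1[N:7](C)[N:5](C)[C@H:3](C)[CH2:8]1`?

The step drawn here, read from left to right, is a 1,3-dipolar cycloaddition of an azimine to an alkene.

N5-C3 and N9-C8 are the two new bonds. N5-N7, a double bond in the azimine, drops to a single bond. C3-C8, the double bond of the alkene, drops to a single bond as well. The N7-N9 link is drawn single on both sides of the arrow. No bond breaks outright as drawn.

What are the two molecules? The azimine `C/[N:5]=[N+:7](\C)[N-:9]CC(=O)OC` holds a chain of three nitrogens, N9, N7 and N5, with formal charges on two of them: minus on N9, plus on N7. The alkene `C=CC` is propene.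

What sits at the reacting atoms? N9 carries a methylene group that leads on to a methyl ester. N7, the central nitrogen, carries a methyl group, and N5, at the other end of the chain, carries a methyl group too. In propene, C3 is the inner carbon, with one hydrogen and the methyl group, and C8 is the terminal carbon, with two hydrogens.

Which end meets which? As drawn, the methyl-bearing end N5 joins the substituted alkene carbon C3, and the ester-bearing end N9 joins the terminal carbon C8.

What is new in the product? `COC(=O)C[N:9]1[CH2:8][C@@H:3](C)[N:5](C)[N:7]1C` contains a saturated five-membered ring of three nitrogens and two carbons. The formal charges on N7 and N9 are gone, and each of N9, N7 and N5 now has three single bonds. C3 is now a stereocentre, drawn with a defined configuration, bearing its methyl group and one hydrogen.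

Gas phase, electronic energies, barriers from the separated molecules; the geometries come from B3LYP-D3(BJ)/def2-SVP.

From M06-2X/def2-TZVP to ωB97M-V/def2-TZVP this step's barrier goes from 25.3 kcal/mol to 25.7 kcal/mol: by +0.4 kcal/mol.

For that change the class's median is -0.6 kcal/mol over 162 steps computed alike; eight of ten lie between -1.4 kcal/mol and +0.2 kcal/mol; this step lies over the upper end of that span.

Add the class's median to a barrier at M06-2X/def2-TZVP: in eight of ten or more of these steps the sum lay within 0.8 kcal/mol of the barrier at ωB97M-V/def2-TZVP; on a next step of the class allow for as much.

For this step the sum did not come within the allowance: 24.7 kcal/mol, 1.0 kcal/mol from its barrier at ωB97M-V/def2-TZVP; with nothing added the two barriers lie 0.4 kcal/mol apart; this step is itself among the 162 steps counted.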